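The forecaster reasoned from the drawn step `FC(F)[CH2:7][OH:8].FC(F)(F)[C:1](c1ccco1)=[O:6]>>FC(F)[CH:7]=[O:8].FC(F)(F)[C@@H:1](c1ccco1)[OH:6]` that two hydrogens would have to travel through one cyclic arrangement with no metal to hold the oxygens. The step drawn here, read from left to right, is an uncatalysed transfer of two hydrogens from an alcohol to a carbonyl group. Partner A is `[OH:8][CH2:7]C(F)F`, which bears H7, C7, O8 and H8, and partner B is `[O:6]=[C:1](c1ccco1)C(F)(F)F`, which bears C1 and O6. Partner A bears a difluoromethyl group on C7, and O8 and H8 make up its hydroxyl group. In partner B, C1 is double-bonded to O6 and also bears a trifluoromethyl group and a furan ring. The new bonds are H7-C1 and H8-O6, and the bonds that break are H7-C7 and O8-H8. In the drawn products, C7-O8 rises to a double bond and C1-O6 drops to a single bond.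

The forecaster reasoned that the whole burden of organising the cycle would fall on the two oxygens. It thought that this burden would weigh on the barrier. The trifluoromethyl group was expected to make C1 an excellent acceptor of the hydride and, mistakenly, O6 an eager acceptor of the proton (the group in fact makes O6 less basic). The forecaster judged that the furan ring would donate too little to alter this. The difluoromethyl group next to C7 was expected to make H7 a poorer hydride and to destabilise the aldehyde that forms. The forecaster concluded that activation of the acceptor would roughly balance deactivation of the donor. It inferred that the step should be close to thermoneutral. From this balance the forecaster guessed one figure for the barrier. The forecaster assumed that the two transfers would be coupled. It thought that neither oxygen would be much the stronger base, so the proton should be shared almost evenly. O6 was expected to be slightly less developed as an alkoxide, and that should leave H8 marginally closer to O8. The forecaster guessed one length each for H8-O6 and O8-H8. The transition state was expected to be central.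

The calculated account opens with the orbitals of the two partners. Partner A brings the HOMO of partner A at -7.9 eV at B3LYP-D3(BJ)/def2-SVP and the LUMO of partner A at 0.9 eV at B3LYP-D3(BJ)/def2-SVP. Partner B brings the HOMO of partner B at -7.3 eV at B3LYP-D3(BJ)/def2-SVP and the LUMO of partner B at -2.4 eV at B3LYP-D3(BJ)/def2-SVP. Which pairing of these orbitals lies closer in energy? The gap from the HOMO of partner B to the LUMO of partner A at B3LYP-D3(BJ)/def2-SVP, 8.2 eV, is larger than the gap from the HOMO of partner A to the LUMO of partner B at B3LYP-D3(BJ)/def2-SVP, 5.5 eV.

The next question is how high the saddle point stands above the complex of the two partners. The setting, unless another is named: electronic energy, ωB97M-V/def2-TZVP//B3LYP-D3(BJ)/def2-SVP, the gas phase, with a barrier measured from the complex of the two partners. On the geometries optimised at B3LYP-D3(BJ)/def2-SVP, the saddle point's and those of the minima on both sides, the barrier in electronic energy above the complex of the two partners in the gas phase comes to 35.0 kcal/mol at B3LYP-D3(BJ)/def2-SVP, 39.2 kcal/mol at B3LYP/6-31G(d), 37.2 kcal/mol at B3LYP-D3(BJ)/6-31G(d), 39.4 kcal/mol at ωB97X-D/def2-TZVP and 39.6 kcal/mol at ωB97M-V/def2-TZVP. For the height of this barrier, the blind forecast of 34.0 kcal/mol for the barrier in electronic energy above the complex of the two partners at ωB97M-V/def2-TZVP//B3LYP-D3(BJ)/def2-SVP in the gas phase was 5.6 kcal/mol too low. The saddle point can also be viewed as a meeting of two distorted molecules. Here the electronic distortion energy of partner A at B3LYP-D3(BJ)/def2-SVP in the gas phase, 56.9 kcal/mol, is larger than that of partner B, 16.7 kcal/mol. The distorted partners then attract each other with an electronic interaction energy of -49.4 kcal/mol between the two distorted partners at the transition state at B3LYP-D3(BJ)/def2-SVP in the gas phase.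

Now the geometry around H8, the hydrogen moving between the two oxygens. The optimised saddle point has an H8-O6 distance of 1.14 Å at the transition state, set beside an H8-O6 distance of 0.97 Å at the product end of the path. The blind forecast of 1.22 Å for H8-O6 at the transition state was 0.08 Å too long, which counts as a hit. For the bond that H8 leaves, the path starts from an O8-H8 distance of 0.98 Å at the reactant end of the path and arrives at an O8-H8 distance of 1.24 Å at the transition state. The forecast of 1.18 Å for O8-H8 was 0.06 Å too short, which counts as a hit. But the guess that H8 would be marginally closer to O8 did not hold, as it lies closer to O6 at the saddle point. The other transferred hydrogen is H7, and the saddle point has an H7-C7 distance of 1.34 Å and an H7-C1 distance of 1.37 Å.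

Bond orders and charges describe the same structure electronically. The charges are IAO charges and the bond orders are of Wiberg's kind, in the IAO basis, at B3LYP-D3(BJ)/def2-SVP. Around H7 the structure has a bond order of 0.46 for H7-C7 at the transition state and a bond order of 0.44 for H7-C1. Around H8 it has a bond order of 0.38 for O8-H8 and a bond order of 0.49 for H8-O6. The two carbon-oxygen bonds stand at a bond order of 1.35 for C7-O8 and a bond order of 1.26 for C1-O6. The carbon that gives up H7, C7, carries -0.06 e on C7 at the reactant end of the path and 0.11 e on C7 at the transition state. The carbon that receives H7, C1, carries 0.31 e on C1 at the reactant end of the path and 0.20 e on C1 at the transition state.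

How far has the reaction come at the saddle point? The path has a single stage, and the four forming and breaking bonds have made 53% of their change in bond order on average at the transition state. At the transition state, H7-C7 and H7-C1 are about equally far along, and H8-O6 and O8-H8 are about equally far along at the transition state. The structure has a synchronicity of 0.95 at the transition state. As for its position on the path, the blind forecast that the transition state would be central holds: the saddle point is central.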